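Look at the reacting atoms first: `[BH3-:4][NH3+:1].C1CC([N:2]=[CH2:8])C1>>[BH2:4][NH2:1].C1CC([NH:2][CH3:8])C1`. On the left, B4 bears a formal negative charge and three hydrogens, H4 among them. B4 is joined to N1, which bears a formal positive charge and three hydrogens, H1 among them. The imine has a methylene end at C8, double-bonded to N2, and N2 carries a cyclobutyl group. Which bonds must change? H1-N1 and B4-H4 break, H1-N2 and H4-C8 form, and C8-N2 drops to a single bond. The step drawn here, read from left to right, is a transfer of two hydrogens from an amine borane to an imine.

What would you expect from these structures? One would expect a single concerted transfer. The forecaster reasoned that H4 would carry negative charge and that C8 would be the electrophilic end of the double bond. It reasoned that H1 would be acidic on the positive N1 and that N2 would be the basic end. The forecaster argued that the two transfers would reinforce each other and avoid charged intermediates. The forecaster judged that reducing the imine to a secondary amine should be strongly downhill. It thought that the boron-nitrogen double bond of the other product should partly compensate for the two lost hydrogens. A clearly exothermic transfer was what it expected.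

How high is the climb, then? One convention comes ahead of any number: barriers are counted from the separated molecules; unless something else is named they are given in electronic energy, in the gas phase, at ωB97M-V/def2-TZVP//B3LYP-D3(BJ)/def2-SVP. The calculation arrives at a barrier in electronic energy above the separated molecules at ωB97M-V/def2-TZVP//B3LYP-D3(BJ)/def2-SVP in the gas phase that comes to 12.6 kcal/mol. As for the climb, the blind forecast of 14.0 kcal/mol for the barrier in electronic energy above the separated molecules at ωB97M-V/def2-TZVP//B3LYP-D3(BJ)/def2-SVP in the gas phase lies 1.4 kcal/mol over the calculated value and counts as a hit.

From where do you count? The second zero is the complex that the two molecules form, and it brings a barrier in electronic energy above the complex of the two partners at ωB97M-V/def2-TZVP//B3LYP-D3(BJ)/def2-SVP in the gas phase that comes to 23.0 kcal/mol. How far apart do the two zeros lie at the level of the geometries? Counted from the complex of the two partners the barrier in electronic energy at B3LYP-D3(BJ)/def2-SVP in the gas phase is 13.6 kcal/mol higher than counted from the separated molecules. The depth of the complex is no sharp number here: in a double-zeta basis close partners borrow each other's basis functions, and that lowers both the complex and the transition state by a few kcal/mol against the separated molecules.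

Now keep the geometries and change the method. On the geometries optimised at B3LYP-D3(BJ)/def2-SVP, the saddle point's and those of the minima on both sides, the barrier in electronic energy above the separated molecules in the gas phase comes to 4.6 kcal/mol at B3LYP-D3(BJ)/def2-SVP, 9.0 kcal/mol at M06-2X/6-31G(d), 10.6 kcal/mol at M06-2X/def2-TZVP and 12.6 kcal/mol at ωB97M-V/def2-TZVP. Set against B3LYP-D3(BJ)/def2-SVP, M06-2X/6-31G(d)//B3LYP-D3(BJ)/def2-SVP raises the barrier, counted from the separated molecules, by 4.4 kcal/mol, both in electronic energy in the gas phase. In the same comparison, set against B3LYP-D3(BJ)/def2-SVP, M06-2X/def2-TZVP//B3LYP-D3(BJ)/def2-SVP raises the barrier, counted from the separated molecules, by 6.0 kcal/mol, both in electronic energy in the gas phase.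

What about the medium? Going from the gas phase to a conductor-like polarizable continuum model of toluene at B3LYP-D3(BJ)/def2-SVP, in electronic energy, raises the barrier, counted from the separated molecules, by 5.2 kcal/mol, and going from the gas phase to the SMD (solvation model based on density) continuum model of toluene at B3LYP-D3(BJ)/def2-SVP, in electronic energy, raises the barrier, counted from the separated molecules, by 4.7 kcal/mol. Going from the gas phase to a conductor-like polarizable continuum model of acetonitrile at B3LYP-D3(BJ)/def2-SVP, in electronic energy, raises the barrier, counted from the separated molecules, by 9.3 kcal/mol, and going from the gas phase to the SMD (solvation model based on density) continuum model of acetonitrile at B3LYP-D3(BJ)/def2-SVP, in electronic energy, raises the barrier, counted from the separated molecules, by 9.4 kcal/mol.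

Where does the step lead? The step comes with a reaction energy of -31.4 kcal/mol in electronic energy between the separate, relaxed molecules of the two sides at ωB97M-V/def2-TZVP//B3LYP-D3(BJ)/def2-SVP in the gas phase. The blind forecast of -22.0 kcal/mol for the reaction energy in electronic energy between the separate, relaxed molecules of the two sides at ωB97M-V/def2-TZVP//B3LYP-D3(BJ)/def2-SVP in the gas phase lies 9.4 kcal/mol over the calculated value. The path shows a reaction energy of -23.5 kcal/mol in electronic energy between the minima at the two ends of the path at ωB97M-V/def2-TZVP//B3LYP-D3(BJ)/def2-SVP in the gas phase. The same path shows a reaction energy of -21.7 kcal/mol in electronic energy between the minima at the two ends of the path at B3LYP-D3(BJ)/def2-SVP in the gas phase.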